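Which bonds have to be made, and which have to go? Here is the step: `O=[C:3]=[CH:5]/[CH:8]=[C:7](/C(F)(F)F)[CH:4]=[CH2:1]>>O=[C:3]1[CH2:1][CH:4]=[C:7](C(F)(F)F)[CH:8]=[CH:5]1`. The step drawn here, read from left to right, is a six-electron ring closure of a dienylketene to a cyclohexa-2,4-dienone. You make one new bond, C3-C1, and it joins the two ends of the dienylketene. What sits at those two ends? C3 carries the ketene oxygen and bears no hydrogen, while C1 is a methylene end with two hydrogens. Between them runs an open chain of carbons in the order C5, C8, C7, C4. What has to go? On the drawing, no pair of bonded atoms comes apart. The changes along the chain are changes of bond order, and you can read them off by walking from C3 to C1. C3-C5 drops to a single bond, C5-C8 rises to a double bond, C8-C7 drops to a single bond, C7-C4 rises to a double bond, and C4-C1 drops to a single bond. And what do you have on the product side? It is a ketone with a six-membered carbon ring, and that ring holds two double bonds. Where are the substituents? C5, C8 and C4 each carry one hydrogen, and the trifluoromethyl group stands on C7. A single level serves throughout, B3LYP-D3(BJ)/def2-SVP in the gas phase, for geometries and harmonic frequencies too; in this class one molecule becomes another; both reaction energies are differences between the reactant and the product, each at its lowest located minimum, product side less reactant side; 298.15 K, every species an ideal gas at 1 atm. A correction of +2.6 kcal/mol leads from this step's reaction energy of -24.9 kcal/mol in electronic energy to -22.3 kcal/mol in free energy. By itself the entropy term is +1.7 kcal/mol: no molecule is gained or lost, so little free motion is traded for vibration or back; zero-point energy and thermal enthalpy make up the other +0.9 kcal/mol of the correction. For the 14,077 computed steps of whatever class in which one molecule becomes another, the largest with 26 non-hydrogen atoms, around a median of 0.0 kcal/mol, four in five of the corrections lie from -1.7 kcal/mol to +2.8 kcal/mol; so a step of no known class is estimated by its electronic reaction energy unchanged, with 2.8 kcal/mol as the margin. +3.4 kcal/mol is the median correction of 127 counted steps of this one class; four in five of them lie from +2.6 kcal/mol to +4.3 kcal/mol; this step lies at the lower end of that range. The finer rule puts the reaction energy in free energy of a further step of the class at its electronic reaction energy plus 3.4 kcal/mol, margin 0.9 kcal/mol, that range's farthest reach from its median; it is the correction's spread that the margin measures: how accurate the reaction energy is at this level is another matter. Worked on this step, the rule by the count of molecules keeps -24.9 kcal/mol; computed: -22.3 kcal/mol; 2.6 kcal/mol apart, inside the count's margin of 2.8 kcal/mol. By the class's rule the estimate is -24.9 kcal/mol plus 3.4 kcal/mol, or -21.5 kcal/mol: a gap of 0.8 kcal/mol to the computed -22.3 kcal/mol, inside that rule's margin of 0.9 kcal/mol; on this step the class's rule is the closer of the two.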